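Look at the two molecules on the board, `C[N:6]=[N+:3]=[N-:7]` and `Brc1ccc([C:5]#[CH:2])cc1`, and at what sits on their reacting atoms. In the azide, a methyl group sits on N6, N3 in the middle of the chain carries the formal positive charge, and N7 at the far end carries the formal negative charge and no substituent. In the alkyne, C5 carries the benzene ring with its para bromine, and C2 carries a single hydrogen. So each partner has one end with a substituent and one end without: N6 against N7, and C5 against C2.

What can these two molecules do with each other? Each nitrogen end has to find a carbon end, and a five-membered ring closes through N6, N3, N7, C5 and C2. Which nitrogen meets which carbon? That is the whole fork, and you have two ways to line the atoms up.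

One way is drawn as `C[N:6]=[N+:3]=[N-:7].Brc1ccc([C:5]#[CH:2])cc1>>C[n:6]1[n:3][n:7][c:5](-c2ccc(Br)cc2)[cH:2]1`. Here N6-C2 and N7-C5 are the new bonds, the product is `C[n:6]1[cH:2][c:5](-c2ccc(Br)cc2)[n:7][n:3]1`, and the aryl ring on C5 stands beside the bare N7. This is the substituted carbon at terminal nitrogen path. The other way is drawn as `C[N:6]=[N+:3]=[N-:7].Brc1ccc([C:5]#[CH:2])cc1>>C[n:6]1[n:3][n:7][cH:2][c:5]1-c1ccc(Br)cc1`. Here N6-C5 and N7-C2 are the new bonds, the product is `Cn1nncc1-c1ccc(Br)cc1`, and the methyl group and the aryl ring stand on neighbouring ring atoms. This is the substituted carbon at substituted nitrogen path. Notice that nothing else differs: you have the same five atoms, the same methyl group and the same ring with its bromine.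

What should you expect from the structures alone? The forecaster reasoned, mistakenly, that the filled orbital of the azide would have its largest coefficient on N7; the largest in fact lies on the substituted nitrogen, N6. It reasoned that C2 would have the larger coefficient in the empty orbital of the alkyne. That supposed match would pair N7 with C2. The same pairing would bring the methyl group on N6 and the ring on C5 into close contact at the transition state. The forecaster argued that the other path would be free of this contact and would gain from the ring conjugating with the forming ring. The forecaster judged that the two effects would be of similar size and would pull in opposite directions. The forecaster expected that the two barriers would come out about level.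

Unless something else is named, barriers are counted from the separated molecules and given in electronic energy, in the gas phase, at ωB97M-V/def2-TZVP//B3LYP-D3(BJ)/def2-SVP. Now the barriers themselves: the blind forecast that the two barriers would come out about the same does not hold: the barrier in electronic energy above the separated molecules at ωB97M-V/def2-TZVP//B3LYP-D3(BJ)/def2-SVP in the gas phase on the substituted carbon at substituted nitrogen path, 19.0 kcal/mol, is lower than that on the substituted carbon at terminal nitrogen path, 20.2 kcal/mol. The blind forecast of 0.5 kcal/mol for the gap between the two barriers in electronic energy above the separated molecules at ωB97M-V/def2-TZVP//B3LYP-D3(BJ)/def2-SVP in the gas phase came out 0.7 kcal/mol too small.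

Set the two paths next to each other: the substituted carbon at substituted nitrogen path is favoured over the substituted carbon at terminal nitrogen path, of the paths computed, and the barrier in electronic energy above the separated molecules at ωB97M-V/def2-TZVP//B3LYP-D3(BJ)/def2-SVP in the gas phase of the substituted carbon at substituted nitrogen path lies 1.2 kcal/mol below that of the substituted carbon at terminal nitrogen path.

Next, the transition states themselves. The bond orders are of Wiberg's kind, in the IAO basis, at B3LYP-D3(BJ)/def2-SVP. Take the two new bonds in turn: N6-C2 has made 23% of its change in bond order at the transition state of the substituted carbon at terminal nitrogen path, and N7-C5 has made 20% of its change in bond order. At the transition state of the substituted carbon at terminal nitrogen path, N6-C2 and N7-C5 are about equally far along. Now do the same for the other pairing of atoms: N6-C5 has made 20% of its change in bond order at the transition state of the substituted carbon at substituted nitrogen path, and N7-C2 has made 24% of its change in bond order. At the transition state of the substituted carbon at substituted nitrogen path, N7-C2 and N6-C5 are about equally far along.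

Where on the way to the products do these saddle points stand? The transition state is early in both paths. And how do the two paths look as a whole at that point? The two paths are about the same in the mean share of their change in bond order that the two forming bonds have made and the synchronicity, all at the transition state.

What is left to compare? You still have the two product rings, with the methyl group and the aryl ring on neighbouring atoms in one and one ring atom apart in the other. Now those two rings: the reaction energy in electronic energy between the separate, relaxed molecules of the two sides at ωB97M-V/def2-TZVP//B3LYP-D3(BJ)/def2-SVP in the gas phase on the substituted carbon at substituted nitrogen path, -74.2 kcal/mol, is higher than that on the substituted carbon at terminal nitrogen path, -76.3 kcal/mol.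

Finally, look at the barriers once again: the barrier in electronic energy above the separated molecules at B3LYP-D3(BJ)/def2-SVP in the gas phase on the substituted carbon at terminal nitrogen path, 14.7 kcal/mol, is higher than that on the substituted carbon at substituted nitrogen path, 13.3 kcal/mol.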